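Good morning. Look at the reactant end of the path, where every bond still stands as drawn on the left of this reaction: `c1cc(C/[C:6](=[O+:9]/[O-:5])[CH2:4]c2ccoc2)co1>>c1cc(C/[C:6]([O:9][OH:5])=[CH:4]\c2ccoc2)co1`. Take the left side atom by atom. C6 is the carbon to start from. It carries O9 through a double bond, and O9 carries O5 at the end of the chain. O9 is drawn with a plus sign and O5 with a minus sign, so the molecule is neutral overall. C6 also carries two carbon arms, and each arm is a methylene group joined to a furan ring. One of those methylene carbons is C4, and H4 is one of its two hydrogens. The other arm is drawn alike on both sides, and so are the two furan rings.

Now the right side. The former H4 stands on O5, O5 stays joined to O9, and O9 is joined to C6 by a single bond. C4 and C6 share a double bond, C4 keeps its furan ring and one hydrogen, and the two signs are gone.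

The step drawn here, read from left to right, is a 1,4-shift of a hydrogen from the syn alkyl group of a carbonyl oxide to its end oxygen.

Read the two sides against each other and you can name the changes. H4-C4 breaks and H4-O5 forms. C4-C6 rises to a double bond, and C6-O9 drops to a single bond. Keep your eye on H4 as you go.

Now the conventions. Energies are given in electronic energy at B3LYP-D3(BJ)/def2-SVP in the gas phase, unless something else is named, and a barrier is counted from the minimum at the reactant end of the path. Likewise, by bond order is meant the Wiberg bond order in the IAO basis, by charge the IAO charge.

Follow H4 along the path, with its bonds to C4 and O5: at 6% of the stretch of the path in which the bonds change the electronic energy at B3LYP-D3(BJ)/def2-SVP in the gas phase is 4.7 kcal/mol above the minimum at the reactant end of the path, with H4-O5 at 1.87 Å (bond order 0.07), H4-C4 at 1.12 Å (0.83).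

Where does the transition state lie? The transition state comes at 35% of the stretch of the path in which the bonds change. And how does it look in terms of the bonds? Judged by how far the bond changes have come at the transition state, 43% on average (under 40% early, over 60% late), the transition state is central; the per cent of the stretch says where it lies on the way, which is another measure.

How high does it stand? The calculation gives a barrier of 13.8 kcal/mol in electronic energy above the minimum at the reactant end of the path at B3LYP-D3(BJ)/def2-SVP in the gas phase. Beside it stands a barrier of 14.6 kcal/mol in electronic energy above the minimum at the reactant end of the path at ωB97M-V/def2-TZVP//B3LYP-D3(BJ)/def2-SVP in the gas phase.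

Then look at H4-O5 and H4-C4 once again: at 73% of the stretch of the path in which the bonds change the electronic energy at B3LYP-D3(BJ)/def2-SVP in the gas phase is 4.4 kcal/mol below the minimum at the reactant end of the path, with H4-O5 at 0.99 Å (bond order 0.76), H4-C4 at 1.83 Å (0.08).

At 73% of that stretch the path is not yet at its end: the energy there lies 14.0 kcal/mol above the minimum at the product end of the path. The step as a whole has a reaction energy in electronic energy between the minima at the two ends of the path at B3LYP-D3(BJ)/def2-SVP in the gas phase that comes to -18.4 kcal/mol.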